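Which groups sit on the reacting atoms? The step as drawn is `C/[N:7]=[C:8](\C)[O:9][c:5]1ccccc1-c1ccoc1>>C[N:7]([C:8](C)=[O:9])[c:5]1ccccc1-c1ccoc1`. The reactant is `C/N=C(\C)Oc1ccccc1-c1ccoc1` and the product is `CC(=O)N(C)c1ccccc1-c1ccoc1`. The step drawn here, read from left to right, is a Chapman rearrangement.

What is the reactant? It is an imidate. A methyl group stands on N7, a second methyl group stands on C8, and N7 and C8 are joined by a double bond. O9 stands between C8 and the benzene ring, and the ring atom that holds it is C5. The ring carbon next to C5 carries a furan ring.

What is the product? It is a tertiary amide, an isomer of the reactant. N7 now holds three carbons: its methyl group, the carbonyl carbon C8 and the ring carbon C5. O9 is the carbonyl oxygen on C8.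

Which atoms are involved? In the reactant, C5, O9, C8 and N7 make an open chain, in that order. Its two ends, C5 and N7, are the atoms of the new bond.

Which bonds are new and which are gone? C5-N7 forms, joining the benzene ring to the nitrogen. C5-O9 breaks, and O9 is left with no bond to the ring. C8-N7 drops to a single bond. O9-C8 rises to a double bond.

The class is one in which one molecule becomes another; each reaction energy is the difference between the reactant and the product, each at its lowest located minimum: what the product side has, less what the reactant side has; everything here is at B3LYP-D3(BJ)/def2-SVP in the gas phase, the geometries and harmonic frequencies too; 298.15 K, every species an ideal gas at 1 atm. For this step the calculation gives a reaction energy of -21.8 kcal/mol in electronic energy and of -20.0 kcal/mol in free energy: its correction is +1.8 kcal/mol. +1.1 kcal/mol is the entropy term by itself: with the count of molecules unchanged, translation carries over and rotation nearly so; the rest of the correction, +0.7 kcal/mol, is zero-point energy and thermal enthalpy. Over 14,077 computed steps of every class in which one molecule becomes another (up to 26 non-hydrogen atoms), 0.0 kcal/mol is the median correction, and from -1.7 kcal/mol to +2.8 kcal/mol lie four in five; without a class to go by, the estimate is the electronic reaction energy itself, give or take 2.8 kcal/mol. In this class by itself 151 steps are counted: a median correction of +1.0 kcal/mol, with four in five from +0.4 kcal/mol to +1.9 kcal/mol; the step told here stands inside that range. The reaction energy in free energy of a further step of this class is estimated by its electronic reaction energy plus 1.0 kcal/mol, the margin being 0.9 kcal/mol, that range's farthest reach from its median; a margin here is on the correction alone, not on the reaction energy's own accuracy. Worked on this step, the rule by the count of molecules keeps -21.8 kcal/mol; computed: -20.0 kcal/mol; 1.8 kcal/mol apart, inside the count's margin of 2.8 kcal/mol. With the class's median instead, -21.8 kcal/mol plus 1.0 kcal/mol makes -20.8 kcal/mol, 0.8 kcal/mol away from the computed -20.0 kcal/mol, inside the class's margin of 0.9 kcal/mol; on this step the class's rule is the closer of the two.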